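Two bonds are at issue in `Fc1cc(F)c[c:6]([N+:4]#[C-:1])c1>>Fc1cc(F)c[c:6]([C:1]#[N:4])c1`: C6-C1 has to form and C6-N4 has to break.

The step drawn here, read from left to right, is a rearrangement of an isocyanide to a nitrile.

What stands on the left? A six-membered aromatic carbon ring carries two fluorine atoms, meta to each other. The ring carbon C6 lies meta to both of them and bears the isocyano group, attached through its nitrogen, N4. C1 is the outer atom of that group.

What stands on the right? A difluorinated ring again, with the fluorine atoms in those positions, and a cyano group on C6. Here the group is attached through its carbon, C1, and N4 is the outer atom.

Where do the formal charges lie? On the left, N4 bears a formal plus charge and C1 a formal minus charge. On the right, neither atom bears a formal charge.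

How many partners does each atom of the group have? C1 has one bonded partner on the left and two on the right. N4 has two on the left and one on the right.

What does the ring carbon C6 exchange? On the left, its link to the group is a carbon-nitrogen bond; on the right, it is a carbon-carbon bond.

Both reaction energies are taken between the reactant and the product, each at its lowest located minimum, the reactant side's energy being taken off the product side's; throughout this class one molecule becomes another; everything here is at B3LYP-D3(BJ)/def2-SVP in the gas phase, the geometries and harmonic frequencies too; each species counts as an ideal gas at 1 atm, 298.15 K.

For this step the calculation gives a reaction energy of -19.2 kcal/mol in electronic energy and of -18.8 kcal/mol in free energy: its correction is +0.4 kcal/mol.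

Class aside, over 14,077 computed steps in which one molecule becomes another, none larger than 26 non-hydrogen atoms, the corrections have their median at 0.0 kcal/mol; -1.7 kcal/mol to +2.8 kcal/mol holds four in five; so a step of no known class is estimated by its electronic reaction energy unchanged, with 2.8 kcal/mol as the margin.

Within the class, over 192 counted steps, the correction has its median at +0.4 kcal/mol; +0.1 kcal/mol to +0.5 kcal/mol holds four of five; this step's own correction lies inside that range.

For a further step of the class: add 0.4 kcal/mol to its electronic reaction energy to obtain the one in free energy; margin 0.3 kcal/mol (how far that range reaches from its median); both margins are on the correction between the two kinds of energy, neither on the level's own error.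

This step by the coarser rule: -19.2 kcal/mol unchanged, against -18.8 kcal/mol from the calculation, a gap of 0.4 kcal/mol, inside that rule's margin of 2.8 kcal/mol.

The class's rule on this step: -19.2 kcal/mol plus 0.4 kcal/mol gives -18.8 kcal/mol, which is the computed value to the tenth; here the class's rule comes nearer.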